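Let us start with what the board shows: `N#CC[C@@H:10]1[CH2:7][C@H:4]2[CH:2]=[CH:6][C@@H:9]1[CH:8]=[CH:11]2` beside `COC[C@H:10]1[CH2:7][C@H:4]2[CH:2]=[CH:6][C@@H:9]1[CH:8]=[CH:11]2`. Both have one skeleton, with two double bonds, C2-C6 and C8-C11, and a bridge of C7 and C10 between C4 and C9. C4, C7 and C9 carry hydrogen and nothing else outside that skeleton. C10 carries a methylene that ends in a cyano group in the cyanomethyl member and in a methoxy group in the methoxymethyl member. That is the one change, and it stands on C10 itself, an end of the bond C9-C10.

Drawn for the cyanomethyl member, the reaction is `N#CC[C@@H:10]1[CH2:7][C@H:4]2[CH:2]=[CH:6][C@@H:9]1[CH:8]=[CH:11]2>>N#CC[CH:10]=[CH2:7].[cH:4]1[cH:2][cH:6][cH:9][cH:8][cH:11]1`. C4-C7 breaks, C9-C10 breaks, benzene leaves, and C10-C7 rises to a double bond in the alkene that keeps the group. The methoxymethyl member leaves `C=CCOC` beside the benzene.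

What would one expect from these structures? The forecaster reasoned that the methylene spacer would keep both groups out of direct conjugation with the new double bond. It expected only weak effects through that one saturated carbon. The cyanomethyl group should very slightly stiffen C9-C10, and the methoxymethyl group should very weakly ease any radical or cationic character at C10. The forecaster judged that these two small tendencies would oppose each other. It assumed that the driving force would be identical for both members. The forecaster concluded that the two barriers would come out about the same.

What follows is electronic energy at ωB97M-V/def2-TZVP on geometries from B3LYP-D3(BJ)/def2-SVP in the gas phase, with each barrier counted from the reactant at its lowest located minimum, wherever nothing else is named. The blind forecast that the two barriers would come out about the same does not hold: the barrier in electronic energy above the reactant at its lowest located minimum at ωB97M-V/def2-TZVP//B3LYP-D3(BJ)/def2-SVP in the gas phase for the cyanomethyl member, 35.6 kcal/mol, is lower than that for the methoxymethyl member, 36.7 kcal/mol. On the size of the gap, the blind forecast of 0.4 kcal/mol for the gap between the two barriers in electronic energy above the reactant at its lowest located minimum at ωB97M-V/def2-TZVP//B3LYP-D3(BJ)/def2-SVP in the gas phase came out 0.7 kcal/mol too small. Member against member, the barrier in electronic energy above the reactant at its lowest located minimum at ωB97M-V/def2-TZVP//B3LYP-D3(BJ)/def2-SVP in the gas phase of the methoxymethyl member lies 1.1 kcal/mol above that of the cyanomethyl member.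

Now we look at each transition state. The group stands on C10. We ask about C9-C10, then about C4-C7. C4-C7 at the transition state of the cyanomethyl member, 2.06 Å, is shorter than C9-C10, 2.14 Å. Turning to the other member, C4-C7 at the transition state of the methoxymethyl member, 2.07 Å, is shorter than C9-C10, 2.11 Å.

We also want to know how far each bond has come, and what sits on the reacting atoms. For those two questions, the charges are IAO charges and the bond orders are of Wiberg's kind, in the IAO basis, at B3LYP-D3(BJ)/def2-SVP. C9-C10 and C4-C7 are about equally far along at the transition state of the cyanomethyl member. At the transition state of the methoxymethyl member, C9-C10 and C4-C7 are about equally far along. Along the path, the transition state is central in both members. Setting the members side by side at the saddle point, the two members are about the same in the C4-C7 distance, the charge on C4, the charge on C9, the charge on C10 and the charge on C7, all at the transition state.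

Where does the step end? On that question, the reaction energy in electronic energy between the separate, relaxed molecules of the two sides at ωB97M-V/def2-TZVP//B3LYP-D3(BJ)/def2-SVP in the gas phase for the cyanomethyl member, 0.6 kcal/mol, and that for the methoxymethyl member, 0.6 kcal/mol, are about the same. We close the board with a second pair of barriers: the barrier in electronic energy above the reactant at its lowest located minimum at B3LYP-D3(BJ)/def2-SVP in the gas phase for the methoxymethyl member, 30.0 kcal/mol, is higher than that for the cyanomethyl member, 28.6 kcal/mol.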